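The bonds that have to be made and broken can be read from the labelled reaction, `CO[B:3](OC)[CH2:8][CH:9]=[CH2:2].c1coc([CH:1]=[O:7])n1>>CO[B:3](OC)[O:7][C@H:1](c1ncco1)[CH2:2][CH:9]=[CH2:8]`. Two bonds form, C2-C1 and B3-O7, and one breaks, C8-B3. As drawn, from left to right, this step is an allylboration of an aldehyde.

On the left stand two neutral molecules. The boron partner, `CO[B:3](OC)[CH2:8][CH:9]=[CH2:2]`, is dimethyl allylboronate. Its B3 carries two methoxy groups and the methylene carbon C8. C8 is joined to C9, which bears one hydrogen and is double-bonded to the terminal methylene carbon C2. The other partner, `c1coc([CH:1]=[O:7])n1`, is an aldehyde on an oxazole ring. The aldehyde carbon C1 bears one hydrogen, the doubly bonded oxygen O7 and the oxazole ring, a five-membered ring of one oxygen, one nitrogen and three carbons. C1 is attached to the ring carbon that stands between the ring oxygen and the ring nitrogen.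

The new bond C2-C1 joins the terminal methylene carbon of the allyl unit to the aldehyde carbon. The new bond B3-O7 joins boron to the aldehyde oxygen. The C8-B3 bond is lost, and the allyl unit leaves boron. Three further bonds change their order as the drawn structures show: O7-C1 drops to a single bond, C2-C9 drops to a single bond, and C9-C8 rises to a double bond. The carbon-carbon double bond of the allyl unit has thus moved by one position.

The product is `CO[B:3](OC)[O:7][C@H:1](c1ncco1)[CH2:2][CH:9]=[CH2:8]`, a borate ester. Its B3 carries three oxygens: O7 and those of the two methoxy groups. C1 bears one hydrogen, O7, the oxazole ring and C2, and it is drawn with a defined configuration. C2 is now a methylene carbon between C1 and C9, C9 still bears one hydrogen, and C8, bonded to boron in the reactant, is the terminal methylene carbon of the new alkene. The methoxy groups stay on B3 and the oxazole ring stays on C1 throughout.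

At the saddle point the reacting atoms B3, C8, C9, C2, C1 and O7 form a ring of six atoms, a chair.

Counted from the complex of the two partners, the energies are electronic, at B3LYP-D3(BJ)/def2-SVP in the gas phase; how far a bond has come is measured by the share made of its change in Wiberg bond order from end to end of the path. 7.9 kcal/mol is the barrier, -35.7 kcal/mol the reaction energy. The saddle point in numbers: C2-C1 2.32 Å (bond order 0.28), B3-O7 1.58 Å (bond order 0.65) and C8-B3 1.74 Å (bond order 0.68). At the saddle point the three forming and breaking bonds have come 38% of their way on the mean; its class, 67 steps computed alike, has a median of 38%, with eight of ten from 29% to 45%: this step lies inside that span. Cut in two at their median reaction energy, -36.4 kcal/mol, these steps part so: the more downhill half has its saddle points at a median of 34%, the other half at 43%: in this class the bonds have come less far at the saddle points of the more downhill steps; this step is of the less downhill half. Three classes computed alike, in the order of their median reaction energies, each with that median and with the median of how far the bonds have come at its saddle points: this step's class, 67 steps: -36.4 kcal/mol, 38%; a Claisen-type [3,3]-sigmatropic rearrangement of an allyl vinyl or allyl aryl ether, sulfide or amine, 2,117 steps: -16.3 kcal/mol, 44%; a Nazarov cyclisation, 34 steps: -2.8 kcal/mol, 45%.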